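Reading the drawing, starting with what sits on and next to the reacting atoms: `CC(=O)[N-:2]/[N+:5](C)=[N:9]/C.COC(=O)O[CH:7]=[CH2:8]>>COC(=O)O[C@@H:7]1[N:2](C(C)=O)[N:5](C)[N:9](C)[CH2:8]1`. As drawn, from left to right, this step is a 1,3-dipolar cycloaddition of an azimine to an alkene.

The azimine `C/[N:9]=[N+:5](\C)[N-:2]C(C)=O` is a chain of three nitrogens. N2, at one end, carries the acetyl group and the formal negative charge. N5, in the middle, carries a methyl group and the formal positive charge. N9, at the other end, carries a methyl group of its own and is double-bonded to N5. Worth noting for later: each end of the chain has a different group on it, acetyl on N2 and methyl on N9.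

The alkene `[CH2:8]=[CH:7]OC(=O)OC` brings two reacting carbons, and they differ too. C7 carries one hydrogen and the oxygen of a carbonate group capped by a methyl, so that oxygen sits directly on a reacting atom and the carbonyl carbon one atom further out. C8 is a plain methylene end with its two hydrogens.

Now the bonds. The methylene end goes to the methyl-bearing nitrogen: N9-C8 forms. The oxygen-bearing carbon goes to the acetyl-bearing nitrogen: N2-C7 forms. N9-N5 drops to a single bond, and C8-C7 drops to a single bond.

What is new in the product `COC(=O)O[C@H:7]1[CH2:8][N:9](C)[N:5](C)[N:2]1C(C)=O` is a five-membered ring of three nitrogens in a row and two carbons, with the formal charges gone. C7 now bears N2 beside its oxygen and hydrogen, and it is a stereocentre as drawn.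

Barriers from the separated molecules, in electronic energy, in the gas phase, on geometries optimised at B3LYP-D3(BJ)/def2-SVP. This step's numbers are for its exo transition state. At M06-2X/def2-TZVP this step's barrier is 13.6 kcal/mol, at ωB97M-V/def2-TZVP 13.3 kcal/mol: a move by -0.3 kcal/mol. Of its class 162 steps are computed alike: for them that move has a median of -0.6 kcal/mol, and eight of ten lie between -1.4 kcal/mol and +0.2 kcal/mol: this step lies inside that span. In eight of ten or more of these steps the class's median, added to the barrier at M06-2X/def2-TZVP, gave the barrier at ωB97M-V/def2-TZVP to within 0.8 kcal/mol: on a next step of the class computed alike allow for that much. On this step itself 13.6 kcal/mol with the median added gives 13.0 kcal/mol, 0.3 kcal/mol from the 13.3 kcal/mol at ωB97M-V/def2-TZVP: within that allowance; with nothing added the two barriers lie 0.3 kcal/mol apart; this step is one of the 162 steps counted.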